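`CC(C)[c:8]1[n:3][n:7][n:2](-c2ccccc2)[n:5]1`

Notes to self on one tetrazole step. Reading the groups off the drawing: an isopropyl group sits on C8, a phenyl group on N2, and N3, N7 and N5 are bare ring nitrogens. The step as drawn: `CC(C)[c:8]1[n:3][n:7][n:2](-c2ccccc2)[n:5]1>>CC(C)[C:8]#[N+:5][N-:2]c1ccccc1.[N:3]#[N:7]`. The step drawn here, read from left to right, is a loss of dinitrogen from a 2-substituted tetrazole to a nitrile imine. The left side is a single molecule, `CC(C)[c:8]1[n:3][n:7][n:2](-c2ccccc2)[n:5]1`. Its ring has five atoms, four of them nitrogen. Round the ring the order is C8, N3, N7, N2, N5, and N5 is bonded back to C8. The right side is two separate molecules, the nitrile imine `CC(C)[C:8]#[N+:5][N-:2]c1ccccc1` and dinitrogen `[N:3]#[N:7]`. C8-N3 breaks, and N2-N7 breaks. No pair of atoms that stood apart in the tetrazole is joined on the product side. N3 and N7 leave as the dinitrogen molecule, with N3-N7 drawn as a triple bond. C8-N5 is drawn as a triple bond in the nitrile imine, an open chain of C8, N5 and N2. The isopropyl carbon bound to C8 bears one hydrogen and two methyl groups, and the phenyl ring on N2 is unsubstituted. The tetrazole is drawn with no formal charges. The nitrile imine has a formal plus charge on N5 and a formal minus charge on N2. The two levels differ in how the energy is computed, not in the structures: the geometries are those of B3LYP-D3(BJ)/def2-SVP; by reaction energy is meant the difference between the separate, relaxed molecules of the two sides; the energies are electronic, in the gas phase. This step's reaction energy is 18.1 kcal/mol at M06-2X/def2-TZVP and 22.2 kcal/mol at ωB97M-V/def2-TZVP; the shift is +4.1 kcal/mol. Over 274 counted steps of this class, the shift has a median of +3.6 kcal/mol, eight of ten from +3.0 kcal/mol to +5.4 kcal/mol; among those counted, this step lies inside that span. As to a further step of the class, add 3.6 kcal/mol to its reaction energy at M06-2X/def2-TZVP to estimate the one at ωB97M-V/def2-TZVP, allowing 1.8 kcal/mol, as far as that span reaches from the median; what the margin covers is the shift's spread among the counted steps, not the error of either level. For this step the rule yields 18.1 kcal/mol plus 3.6 kcal/mol, that is 21.7 kcal/mol; the calculation at ωB97M-V/def2-TZVP has 22.2 kcal/mol; the two values lie 0.5 kcal/mol apart, inside the margin.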